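Start with what is drawn. The diene `CC[C:1]1=[CH:2][CH:9]=[CH:5]C1` is a five-membered ring in which C1, C2, C9 and C5 carry the two double bonds; C1 bears an ethyl group, C5 only a hydrogen, and a methylene links the two ends. In the partner `N#C/[CH:3]=[CH:4]\C#N` each carbon of the double bond, C3 and C4, bears a cyano group, both on one side. C1-C3 forms and C5-C4 forms, giving the bicyclic `CC[C@]12C=C[C@H](C1)[C@H](C#N)[C@@H]2C#N`. The reacting atoms make a ring of six atoms at the exo transition state.

How high would one put the climb from the structures alone? The forecaster reasoned that a diene locked in its ring pays nothing to reach the reactive shape. It thought that the two cyano groups pull electron density from the alkene and should make it a willing partner. The forecaster assumed that the ethyl group on C1 helps a little as a donor, but that it would cost something at a carbon that becomes quaternary. For the reaction energy, the forecaster argued that trading two pi bonds for two sigma bonds should release much energy, and that the new quaternary carbon and the bicyclic frame would take some of it back.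

One convention comes before any energy: energies are given in electronic energy at ωB97M-V/def2-TZVP//B3LYP-D3(BJ)/def2-SVP in the gas phase, unless something else is named, and a barrier is counted from the separated molecules. The saddle point then stands as an 8.9 kcal/mol barrier in electronic energy above the separated molecules at ωB97M-V/def2-TZVP//B3LYP-D3(BJ)/def2-SVP in the gas phase. On the height of the climb, the blind forecast of 15.0 kcal/mol for the barrier in electronic energy above the separated molecules at ωB97M-V/def2-TZVP//B3LYP-D3(BJ)/def2-SVP in the gas phase lies 6.1 kcal/mol over the calculated value. The blind forecast of -33.0 kcal/mol for the reaction energy in electronic energy between the separate, relaxed molecules of the two sides at ωB97M-V/def2-TZVP//B3LYP-D3(BJ)/def2-SVP in the gas phase is exactly the calculated value and counts as a hit.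

What does the kind of energy do to this number? Zero-point energy is the vibrational energy that a molecule keeps even in its lowest state. With it included, the calculation has a 10.8 kcal/mol barrier in electronic energy with zero-point energy above the separated molecules at ωB97M-V/def2-TZVP//B3LYP-D3(BJ)/def2-SVP in the gas phase. The next kind yields a 10.1 kcal/mol barrier in enthalpy above the separated molecules at ωB97M-V/def2-TZVP//B3LYP-D3(BJ)/def2-SVP in the gas phase. After that comes a 23.9 kcal/mol barrier in free energy (harmonic, 1 atm) above the separated molecules at ωB97M-V/def2-TZVP//B3LYP-D3(BJ)/def2-SVP in the gas phase. Treating the low modes differently leads to a 24.4 kcal/mol barrier in free energy (low modes after Grimme, 1 atm) above the separated molecules at ωB97M-V/def2-TZVP//B3LYP-D3(BJ)/def2-SVP in the gas phase. Changing the standard state of the harmonic value leaves a 22.0 kcal/mol barrier in free energy (harmonic, 1 M) above the separated molecules at ωB97M-V/def2-TZVP//B3LYP-D3(BJ)/def2-SVP in the gas phase.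

From where is the count taken? The two partners can also meet in a complex, and from that zero the computed value is a 15.7 kcal/mol barrier in electronic energy above the complex of the two partners at ωB97M-V/def2-TZVP//B3LYP-D3(BJ)/def2-SVP in the gas phase. For free energy the same zero brings a 19.2 kcal/mol barrier in free energy (harmonic, 1 atm) above the complex of the two partners at ωB97M-V/def2-TZVP//B3LYP-D3(BJ)/def2-SVP in the gas phase.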